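In the reaction `COC(=O)[C:7]1=[C:4](c2ccoc2)[C@@H:9]2O[C@H:6]1[CH:2]=[CH:1]2>>COC(=O)[C:7]#[C:4]c1ccoc1.o1[cH:9][cH:1][cH:2][cH:6]1`, the reactant has a methyl ester group on C7 and a furan ring on C4, while C9, next to C4, and C6, next to C7, each carry one hydrogen and share a bridging oxygen. The step drawn here, read from left to right, is a retro-Diels-Alder loss of an alkyne from a 7-oxanorbornadiene to a furan.

The reactant `COC(=O)[C:7]1=[C:4](c2ccoc2)[C@H:9]2[CH:1]=[CH:2][C@@H:6]1O2` is one bicyclic molecule: its carbon ring runs through C9, C4, C7, C6, C2 and C1, and the oxygen spans C9 and C6. Two double bonds stand in that ring: C7-C4, between the two substituted carbons, and C1-C2, whose carbons each carry one hydrogen. The ester group is attached to C7 through its carbonyl carbon. The furan ring is attached to C4 through a ring carbon one atom removed from its oxygen.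

The product side holds two separate molecules. One is the alkyne `COC(=O)C#Cc1ccoc1`, which carries both substituents. The other is the unsubstituted furan `[cH:2]1[cH:1][cH:9]o[cH:6]1`, built from C9, C1, C2, C6 and the former bridging oxygen.

Two bonds break, C9-C4 and C6-C7, and the drawing has no new bond between atoms that were unconnected in the reactant. The two broken bonds differ as drawn: C9-C4 ends at the carbon with the furan ring, and C6-C7 ends at the carbon with the ester group. C7-C4 rises to a triple bond. In the new furan, C9-C1 rises to a double bond, C2-C6 rises to a double bond, and C1-C2 drops to a single bond. The reactant's two stereocentres, C9 and C6, are gone on the product side.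

Each reaction energy is taken between the separate, relaxed molecules of the two sides; only the level of the energy changes: the geometries are those of B3LYP-D3(BJ)/def2-SVP; the comparison is of electronic energies in the gas phase. From B3LYP-D3(BJ)/def2-SVP to B3LYP-D3(BJ)/def2-TZVP this step's reaction energy goes from 20.6 kcal/mol to 14.7 kcal/mol: the reaction energy shifts by -5.9 kcal/mol. In this class, with 242 steps counted, the shift has a median of -4.5 kcal/mol, eight of ten from -6.1 kcal/mol to -3.8 kcal/mol; among those counted, this step lies inside that span. For a further step in this class, take 4.5 kcal/mol off the value at B3LYP-D3(BJ)/def2-SVP, and the result estimates its reaction energy at B3LYP-D3(BJ)/def2-TZVP, give or take 1.6 kcal/mol, as far as that span reaches from the median; such a margin covers the move from one level to the other and says nothing of the error left at the second. This step by the rule: 20.6 kcal/mol less 4.5 kcal/mol comes to 16.1 kcal/mol; the calculation at B3LYP-D3(BJ)/def2-TZVP has 14.7 kcal/mol, 1.4 kcal/mol away, inside the margin. For steps of this kind the more reliable ωB97M-V/def2-TZVP puts the reaction energy about 7 kcal/mol higher than B3LYP-D3(BJ)/def2-TZVP does, which would make it about +22 kcal/mol for this step.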